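Question: trace the step `CC(C)(C)[N:4]=[N+:8]=[N-:6].CO[C:3](C)=[CH2:2]>>CO[C@:3]1(C)[N:6]=[N:8][N:4](C(C)(C)C)[CH2:2]1` from the structures to the ring it closes, bond by bond, and say where its transition state lies and how high it stands.

At the transition state the reacting atoms form a ring of five atoms: N4, N8 and N6 from the azide, C2 and C3 from the alkene. As drawn, from left to right, this step is a 1,3-dipolar cycloaddition of an azide to an alkene. N4 carries the tert-butyl group. N8 is the central nitrogen, with the formal positive charge, and N6 is the terminal nitrogen, with the formal negative charge. C2 is the methylene end of the alkene; C3 carries a methyl group and a methoxy group. Two bonds form: N4-C2 closes one side of the ring and N6-C3 closes the other. C2-C3 drops to a single bond, and N4-N8 drops to a single bond. In the drawn product N4 keeps the tert-butyl group, C3 keeps the methyl and methoxy groups, and the five-membered ring holds three nitrogens in a row. What is open is where the transition state lies, how far the new bonds have come there and in what order they change.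

By bond order is meant the Wiberg bond order in the IAO basis. Energies are given in electronic energy at B3LYP-D3(BJ)/def2-SVP in the gas phase and a barrier is counted from the complex of the two partners, unless something else is named. The pairs to watch along the path are N4 with C2 and N6 with C3. In the calculation, the point at 1% of the stretch of the path in which the bonds change has an electronic energy at B3LYP-D3(BJ)/def2-SVP in the gas phase of 13.8 kcal/mol above the complex of the two partners, with 2.51 Å for N4-C2 (bond order 0.05), 2.66 Å for N6-C3 (0.04).

Where does the transition state lie? The transition state lies at 42% of the stretch of the path in which the bonds change. How far have N4-C2 and N6-C3 come there? The two forming bonds have made 35% of their change in bond order at the transition state, on average: by that measure (under 40% early, over 60% late) it is early; where it lies on the way, in per cent of the stretch, is another measure. Which of the two has come further? At the transition state, N4-C2 and N6-C3 are about equally far along. How high does the path stand at that saddle point? The calculation finds a 24.4 kcal/mol barrier at B3LYP-D3(BJ)/def2-SVP in the gas phase, in electronic energy, above the complex of the two partners. Beside it stands a 28.5 kcal/mol barrier at ωB97M-V/def2-TZVP//B3LYP-D3(BJ)/def2-SVP in the gas phase, in electronic energy, above the complex of the two partners.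

Back at N4 with C2 and N6 with C3, the point at 49% of the stretch of the path in which the bonds change has an electronic energy at B3LYP-D3(BJ)/def2-SVP in the gas phase of 23.8 kcal/mol above the complex of the two partners, with 2.06 Å for N4-C2 (bond order 0.44), 2.13 Å for N6-C3 (0.40). From the point at 49% of that stretch the energy has 43.5 kcal/mol yet to fall to the minimum at the product end of the path. The computed step as a whole has a reaction energy of -19.7 kcal/mol at B3LYP-D3(BJ)/def2-SVP in the gas phase, in electronic energy, between the minima at the two ends of the path.

Do N4-C2 and N6-C3 change together or one after the other? Along the path N4-C2 and N6-C3 change together. In detail, N4-C2 is half changed at 52% of the stretch of the path in which the bonds change, and N6-C3 is half changed at 54% of that stretch.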